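In `COc1cccc(/[N:4]=[C:6](\C)[O:9][C:7](C)=O)c1>>COc1cccc([N:4]([C:6](C)=[O:9])[C:7](C)=O)c1`, one bond has to be made, N4-C7, and one has to be broken, O9-C7. The step drawn here, read from left to right, is a Mumm rearrangement. The reactant is built on a benzene ring that carries two substituents in a meta relationship: a methoxy group and the nitrogen N4. Besides that ring, N4 has one partner, C6, joined to it by a double bond. C6 carries a methyl group and O9, and as drawn the methyl group stands on the same side of this double bond as the aryl ring, with O9 on the opposite side. O9 links C6 to C7 through two single bonds. C7 is the carbonyl carbon of an acetyl group: it bears a methyl group and a doubly bonded oxygen that has no label and keeps its double bond throughout. The four labelled atoms form an open chain, N4, C6, O9, C7, so the new bond joins the two ends of that chain. N4-C7 forms and O9-C7 breaks. C6-O9 rises to a double bond, and C6-N4 drops to a single bond. In the product `COc1cccc([N:4]([C:6](C)=[O:9])[C:7](C)=O)c1`, N4 bears three single bonds, to the aryl ring, to C6 and to C7, and O9 is now the carbonyl oxygen of C6, so two acetyl groups sit on one nitrogen, as in an imide. Reactant and product are neutral isomers, and the methoxy group and the ring stand in both. Both barriers are electronic energies in the gas phase, counted from the reactant at its lowest located minimum, on geometries from B3LYP-D3(BJ)/def2-SVP. From B3LYP-D3(BJ)/def2-SVP to ωB97M-V/def2-TZVP this step's barrier goes from 17.7 kcal/mol to 20.6 kcal/mol: by +2.9 kcal/mol. In its class, 52 steps computed alike, the same change comes to +1.9 kcal/mol in the median and to between +0.8 kcal/mol and +2.8 kcal/mol in eight of ten: this step lies over the upper end of that span. What to allow for on a next step of this class computed alike: 1.1 kcal/mol around the barrier at B3LYP-D3(BJ)/def2-SVP with the class's median added, as in eight of ten or more of these steps. This step's own sum, 19.6 kcal/mol, misses its barrier at ωB97M-V/def2-TZVP by 1.0 kcal/mol: within the allowance; that allowance is the span's longer side: a step can lie beyond the nearer end of the span and within the allowance; taken as it is, the barrier at B3LYP-D3(BJ)/def2-SVP misses that at ωB97M-V/def2-TZVP by 2.9 kcal/mol; this step is one of the 52 steps counted.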